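`C=C/C=C/[c:6]1o[cH:9][cH:1][cH:4]1.CNC(=O)[CH:3]=[CH2:8]`

I begin with the ring of six reacting atoms at the saddle point: C6, C4, C1, C9, C8 and C3. Here is the step they belong to: `C=C/C=C/[c:6]1o[cH:9][cH:1][cH:4]1.CNC(=O)[CH:3]=[CH2:8]>>C=C/C=C/[C@@:6]12O[C@@H:9]([CH:1]=[CH:4]1)[CH2:8][C@@H:3]2C(=O)NC`. The step drawn here, read from left to right, is a Diels-Alder reaction.

I read the left side. The first molecule is a five-membered ring with one oxygen, and that oxygen is bonded to both C6 and C9. C6 carries the open chain with its two double bonds. The second molecule has the double bond C3-C8, and C3 carries the methylcarbamoyl group. On the right, C6-C3 is a new bond and C9-C8 is a new bond. So two bonds form, and the oxygen now bridges C6 and C9. C3-C8 drops to a single bond. C6-C4 and C1-C9 drop to single bonds. C4-C1 rises to a double bond. The saddle point in front of me is exo, with the amide carbonyl group s-cis to the reacting double bond C3-C8. It and the minima on both sides were optimised at B3LYP-D3(BJ)/def2-SVP in the gas phase. Every other level is a single point on those geometries.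

Now my questions. How high is the barrier at each level? What reaction energy does each level give? By how much does each barrier differ from the one at the geometry's own level?

Energies are given in electronic energy at B3LYP-D3(BJ)/def2-SVP in the gas phase and a barrier is counted from the separated molecules, unless something else is named. I start from the geometry's own level, which has a barrier of 12.7 kcal/mol at B3LYP-D3(BJ)/def2-SVP in the gas phase, in electronic energy, above the separated molecules. Next comes a barrier of 24.0 kcal/mol at B3LYP/6-31G(d)//B3LYP-D3(BJ)/def2-SVP in the gas phase, in electronic energy, above the separated molecules. I write down a barrier of 14.7 kcal/mol at M06-2X/6-31G(d)//B3LYP-D3(BJ)/def2-SVP in the gas phase, in electronic energy, above the separated molecules. The same functional on a second basis set yields a barrier of 18.4 kcal/mol at M06-2X/def2-TZVP//B3LYP-D3(BJ)/def2-SVP in the gas phase, in electronic energy, above the separated molecules. Then I note a barrier of 9.7 kcal/mol at PBE0-D3(BJ)/def2-SVP//B3LYP-D3(BJ)/def2-SVP in the gas phase, in electronic energy, above the separated molecules. The list closes with a barrier of 19.6 kcal/mol at ωB97X-D/def2-TZVP//B3LYP-D3(BJ)/def2-SVP in the gas phase, in electronic energy, above the separated molecules.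

Now the other end of the step, the bridged product. The geometry's own level has a reaction energy of -6.7 kcal/mol at B3LYP-D3(BJ)/def2-SVP in the gas phase, in electronic energy, between the separate, relaxed molecules of the two sides. Next I write a reaction energy of 2.4 kcal/mol at B3LYP/6-31G(d)//B3LYP-D3(BJ)/def2-SVP in the gas phase, in electronic energy, between the separate, relaxed molecules of the two sides. After that stands a reaction energy of -13.8 kcal/mol at M06-2X/6-31G(d)//B3LYP-D3(BJ)/def2-SVP in the gas phase, in electronic energy, between the separate, relaxed molecules of the two sides. The second basis set brings a reaction energy of -7.7 kcal/mol at M06-2X/def2-TZVP//B3LYP-D3(BJ)/def2-SVP in the gas phase, in electronic energy, between the separate, relaxed molecules of the two sides. Then comes a reaction energy of -15.6 kcal/mol at PBE0-D3(BJ)/def2-SVP//B3LYP-D3(BJ)/def2-SVP in the gas phase, in electronic energy, between the separate, relaxed molecules of the two sides. I finish this line with a reaction energy of -9.1 kcal/mol at ωB97X-D/def2-TZVP//B3LYP-D3(BJ)/def2-SVP in the gas phase, in electronic energy, between the separate, relaxed molecules of the two sides.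

Back to the barrier, with each single point set against the geometry's own level, in the same order. For the first single point, from B3LYP-D3(BJ)/def2-SVP to B3LYP/6-31G(d)//B3LYP-D3(BJ)/def2-SVP the barrier, counted from the separated molecules, rises by 11.3 kcal/mol; both barriers are in electronic energy in the gas phase. For the second, from B3LYP-D3(BJ)/def2-SVP to M06-2X/6-31G(d)//B3LYP-D3(BJ)/def2-SVP the barrier, counted from the separated molecules, rises by 2.0 kcal/mol; both barriers are in electronic energy in the gas phase. For the third, from B3LYP-D3(BJ)/def2-SVP to M06-2X/def2-TZVP//B3LYP-D3(BJ)/def2-SVP the barrier, counted from the separated molecules, rises by 5.7 kcal/mol; both barriers are in electronic energy in the gas phase. For the fourth, from B3LYP-D3(BJ)/def2-SVP to PBE0-D3(BJ)/def2-SVP//B3LYP-D3(BJ)/def2-SVP the barrier, counted from the separated molecules, falls by 3.0 kcal/mol; both barriers are in electronic energy in the gas phase. And for the fifth, from B3LYP-D3(BJ)/def2-SVP to ωB97X-D/def2-TZVP//B3LYP-D3(BJ)/def2-SVP the barrier, counted from the separated molecules, rises by 6.9 kcal/mol; both barriers are in electronic energy in the gas phase.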